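`C[CH:5](/[N:9]=[N:3]/N)[C:6](C)(C)[CH3:2]`

C5 carries a methyl group, one hydrogen and a chain of three nitrogens, joined through N9. Next to it stands C6, a carbon with no hydrogen on it, holding two methyl groups and C2, a third methyl carbon. H2 is one of the hydrogens on C2. Along the nitrogen chain, N9 is double-bonded to N3, and N3 carries the amino group at the tip. That is the neutral reactant, `C[CH:5](/[N:9]=[N:3]/N)[C:6](C)(C)[CH3:2]`.

The reaction as drawn is `C[CH:5](/[N:9]=[N:3]/N)[C:6](C)(C)[CH3:2]>>C[C:6](C)=[CH2:2].C[CH-:5][NH:9][N:3]=[NH2+]`. One molecule goes in and two come out. One of them is `[CH2:2]=[C:6](C)C`, the alkene built from C6, C2 and the two methyl groups on C6. The other is `C[CH-:5][NH:9][N:3]=[NH2+]`, which bears two formal charges: a negative one on C5 and a positive one on the end nitrogen.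

Reading across the arrow, two bonds break, C6-C5 and C2-H2, and one forms, N9-H2. The carbon skeleton is therefore cut in two between C5 and C6, and H2 moves from C2 to N9. C6-C2 rises to a double bond, as does the bond from N3 to the end nitrogen, and N3-N9 drops to a single bond. C5 keeps its methyl group, its hydrogen and N9. The two methyl groups on C6 have no bond on the list of changes.

The drawing shows what is joined at each side of the arrow and stops there. Two things stay open. Where on the path does the transition state lie? And do C2-H2 and N9-H2 change together, or one after the other?

Energies are given in electronic energy at B3LYP-D3(BJ)/def2-SVP in the gas phase, unless something else is named, and a barrier is counted from the minimum at the reactant end of the path. For what comes, the bond orders are of Wiberg's kind, in the IAO basis.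

Three bonds are worth watching along the path: N9-H2, C6-C5 and C2-H2. Start with all three in the middle of the stretch. At 50% of the stretch of the path in which the bonds change the electronic energy at B3LYP-D3(BJ)/def2-SVP in the gas phase is 58.2 kcal/mol above the minimum at the reactant end of the path, with N9-H2 at 1.69 Å (bond order 0.13), C6-C5 at 2.28 Å (0.55), C2-H2 at 1.12 Å (0.79).

Next comes the transition state. The transition state comes at 65% of the stretch of the path in which the bonds change, and judged by how far the bond changes have come, the transition state is late. In the calculation, five of the six named atoms form a ring there, and a bond that changes lies outside it. The place to look is H2, between C2 and N9, with the same two carbons still in view. At 65% of the stretch of the path in which the bonds change the electronic energy at B3LYP-D3(BJ)/def2-SVP in the gas phase is 71.9 kcal/mol above the minimum at the reactant end of the path, with N9-H2 at 1.26 Å (bond order 0.49), C6-C5 at 2.34 Å (0.31), C2-H2 at 1.50 Å (0.37). The climb comes out as a barrier of 71.9 kcal/mol in electronic energy above the minimum at the reactant end of the path at B3LYP-D3(BJ)/def2-SVP in the gas phase, next to a barrier of 84.5 kcal/mol in electronic energy above the minimum at the reactant end of the path at ωB97M-V/def2-TZVP//B3LYP-D3(BJ)/def2-SVP in the gas phase.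

Now the hydrogen on its way across. Do its two bonds keep pace? Along the path C2-H2 and N9-H2 change together, and C2-H2 and N9-H2 are about equally far along at the transition state.

Past the saddle, the same three bonds are the ones to read again. At 98% of the stretch of the path in which the bonds change the electronic energy at B3LYP-D3(BJ)/def2-SVP in the gas phase is 61.3 kcal/mol above the minimum at the reactant end of the path, with N9-H2 at 1.05 Å (bond order 0.79), C6-C5 at 2.59 Å (0.07), C2-H2 at 2.03 Å (0.06). The point at 98% of that stretch is not the path's end: its energy stands 17.7 kcal/mol above the minimum at the product end of the path. The reaction has a reaction energy of 43.6 kcal/mol in electronic energy between the minima at the two ends of the path at B3LYP-D3(BJ)/def2-SVP in the gas phase.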